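Read from the structures as drawn, the case is `c1(c2c(c(OC)[c:5](cc2)[O-:1])occ1-c1ccc(cc1)OC)=O.[CH3:9][Br:6]>>c1(coc2c([c:5](ccc2c1=O)[O:1][CH3:9])OC)-c1ccc(OC)cc1.[Br-:6]`. On the left, C5 is a ring carbon of the benzene ring fused to the oxygen-containing ring. It bears O1, which carries the negative charge; one ring neighbour of C5 bears a methoxy group and the other bears hydrogen. In the bromomethane, C9 bears three hydrogens and Br6. O1-C9 forms and C9-Br6 breaks, and in the products O1 links C5 to C9 while Br6 stands alone as bromide. The drawing shows a substitution of halide by an aryloxide.

How high is the barrier of this step, and how does the number move when the kind of energy changes, or the zero of the count? All the numbers that come belong to one saddle point. The neural network potential OrbMol v2 provided structures and energies. In this discussion, gas-phase electronic energy is meant, measured from the separate molecules, if nothing else is said. The step has a barrier of 5.9 kcal/mol, in electronic energy, above the isolated molecules. The barrier is that of one initial conformer.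

Free energy is the next kind of energy taken up. The treatment of low modes after Grimme gives each vibration an entropy between that of a harmonic oscillator and that of a free rotor, closer to the rotor the softer the vibration, and leaves zero-point energy and enthalpy harmonic. In the calculation, in free energy (1 atm, 298 K, low modes after Grimme), the barrier counted from the isolated molecules is 11.8 kcal/mol above its value in electronic energy. The same saddle point then carries a barrier of 17.7 kcal/mol, in free energy, above the separate molecules.

What of the zero itself? For two partners the count can be taken from the separated molecules or from the minimum that they form together, and that minimum is a zero of its own. Counting from the partners' complex instead of the isolated molecules adds 8.1 kcal/mol to the electronic barrier. The other zero gives a barrier of 14.0 kcal/mol, in electronic energy, above the complex of both partners. Beside it stands a barrier of 15.6 kcal/mol, in free energy, above the complex of both partners. The potential was fitted to ωB97M-V/def2-TZVPD.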